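Look at the two structures with me, `C=[C:3]([NH2:6])C/[N:2]=[C:4](/C)O` on the left and `C=[C:3]1C[N:2]1[C:4](C)([NH2:6])O` on the right, and start where the forecaster started. On seeing them, the forecaster pictured an amino group that would wander from one carbon to another while a small ring closes beside it. You can read the bare bookkeeping off the drawing yourself. N6 sits on C3 in the reactant and on C4 in the product. N2, the nitrogen of the imine, is joined to C3 in the product, so a ring of three atoms appears there. The bond C4-N2 is drawn double on the left and single on the right.

What did the forecaster make of this? The forecaster reasoned that the migrating nitrogen could not keep good overlap with both carbons at once. It reasoned further that the conjugation on both sides of the molecule would be given up along the way. From this the forecaster concluded that the barrier should stand well above that of a plain addition or a proton transfer. The hydroxy and methyl groups on C4 were thought to help a developing positive character at that carbon, but the forecaster judged that they could not rescue the geometry. And the position of the saddle point? The forecaster expected the product to lie above the reactant in energy, and it reasoned that the transition state should therefore look like the product. For the lengths, the forecaster argued that the breaking bond C3-N6 should already be stretched. It expected the forming bond C4-N6 to be the shorter of the two, yet still longer than a finished single bond.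

Now to the calculation, geometry to begin with. The reacting atoms C3, N2, C4 and N6 form a ring of four atoms at the saddle point. How long is the new bond to the amino nitrogen there? The optimised structure has C4-N6 at 1.50 Å at the transition state, against C4-N6 at 1.44 Å at the product end of the path. On this distance, the blind forecast of 1.85 Å for C4-N6 at the transition state was 0.35 Å too long. Turn next to the bond that lets go. It starts with C3-N6 at 1.39 Å at the reactant end of the path and reaches C3-N6 at 1.87 Å at the transition state. The forecast of 2.05 Å for C3-N6 was 0.18 Å too long. The ring-closing contact completes the geometry: C3-N6 at the transition state, 1.87 Å, is longer than C3-N2, 1.83 Å.

How far have the bonds come in terms of bond order? A word on definitions before you hear it: charges are IAO charges and bond orders are Wiberg bond orders in the IAO basis, at B3LYP-D3(BJ)/def2-SVP. For the amino nitrogen's new bond, C4-N6 has covered 87% of the way to its product bond order at the transition state. For its old bond, C3-N6 has covered 58% of the way to its product bond order, and for the ring closure, C3-N2 has covered 52% of the way to its product bond order. Over the whole set, on average the three forming and breaking bonds stand at 66% of their change in bond order. As to where the saddle point lies on the path, the blind forecast that the transition state would be late holds: the saddle point is late.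

That leaves the energies, and you need the convention for them: the level is ωB97M-V/def2-TZVP//B3LYP-D3(BJ)/def2-SVP in the gas phase and the energies are given in electronic energy, unless something else is named; a barrier is counted from the minimum at the reactant end of the path. The product end comes with a reaction energy in electronic energy between the minima at the two ends of the path at ωB97M-V/def2-TZVP//B3LYP-D3(BJ)/def2-SVP in the gas phase that comes to 26.6 kcal/mol. How high is the climb? Across the three functionals, the barrier in electronic energy above the minimum at the reactant end of the path in the gas phase, always with the saddle point and the minima on both sides as optimised at B3LYP-D3(BJ)/def2-SVP, comes to 83.1 kcal/mol at B3LYP-D3(BJ)/def2-SVP, 81.6 kcal/mol at M06-2X/def2-TZVP and 80.4 kcal/mol at ωB97M-V/def2-TZVP. Set against that final value, the blind forecast of 60.0 kcal/mol for the barrier in electronic energy above the minimum at the reactant end of the path at ωB97M-V/def2-TZVP//B3LYP-D3(BJ)/def2-SVP in the gas phase was 20.4 kcal/mol too low.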